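`CC(C)(C)[C:3]#[N+:2][CH2-:9].C/[CH:8]=[CH:4]\C=O`

One thing changes between our two reactions: the group on C3. On the board we have `[CH2-][N+]#CC(C)(C)C` with a tert-butyl group there, and `[CH2-][N+]#Cc1ccc([N+](=O)[O-])cc1` with a 4-nitrophenyl group in its place. Each meets the same partner, `C/C=C\C=O`. We write the tert-butyl member out in full as `CC(C)(C)[C:3]#[N+:2][CH2-:9].C/[CH:8]=[CH:4]\C=O>>CC(C)(C)[C:3]1=[N:2][CH2:9][C@@H:8](C)[C@H:4]1C=O`, and the 4-nitrophenyl member as `O=[N+]([O-])c1ccc([C:3]#[N+:2][CH2-:9])cc1.C/[CH:8]=[CH:4]\C=O>>C[C@@H:8]1[CH2:9][N:2]=[C:3](c2ccc([N+](=O)[O-])cc2)[C@@H:4]1C=O`.

Let us read these drawings slowly. Two bonds form, C3-C4 and C9-C8, and C4-C8 drops to a single bond. Each product holds a five-membered ring with a carbon-nitrogen double bond in it. The varied group sits directly on C3, an atom that gains a bond in this step. C9, the methylene end, stands across N2 from C3 and gains a bond as well.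

We have three questions on the board. What does swapping this group do to the barrier? What does each transition state look like, bond by bond? And where does each reaction end?

We take the barrier now. What follows is electronic energy at ωB97M-V/def2-TZVP on geometries from B3LYP-D3(BJ)/def2-SVP in the gas phase, with each barrier counted from the separated molecules, wherever nothing else is named. In the calculation, from the 4-nitrophenyl member to the tert-butyl member the barrier in electronic energy above the separated molecules at ωB97M-V/def2-TZVP//B3LYP-D3(BJ)/def2-SVP in the gas phase goes down by 1.7 kcal/mol, from 0.2 kcal/mol to -1.5 kcal/mol.

Now we look at the two transition states. The bond orders are of Wiberg's kind, in the IAO basis and the charges are IAO charges, at B3LYP-D3(BJ)/def2-SVP. As for their place on the path, the transition state is early in both members. Our question goes to C3-C4, the new bond on the atom that carries the group, and then to C9-C8, the new bond at the methylene end. How far has each come, and what charge do C4 and C8 carry? The two members are about the same in the share of its change in bond order that C3-C4 has made, the share of its change in bond order that C9-C8 has made, the charge on C4 and the charge on C8, all at the transition state.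

Now the carbon that carries the group. The optimised structures show C3 with a charge of 0.09 e at the transition state of the tert-butyl member and C3 with a charge of 0.07 e at the transition state of the 4-nitrophenyl member. Then we cross N2 to the methylene end. The charge on C9 at the transition state of the 4-nitrophenyl member, -0.24 e, is more positive than that at the transition state of the tert-butyl member, -0.27 e.

Where does each step end, with the ring closed? In the computed energies, the reaction energy in electronic energy between the separate, relaxed molecules of the two sides at ωB97M-V/def2-TZVP//B3LYP-D3(BJ)/def2-SVP in the gas phase for the 4-nitrophenyl member, -76.5 kcal/mol, is lower than that for the tert-butyl member, -74.9 kcal/mol.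

One last line for the board goes back to the barrier, at the level of the geometries: the barrier in electronic energy above the separated molecules at B3LYP-D3(BJ)/def2-SVP in the gas phase for the tert-butyl member, -4.6 kcal/mol, is lower than that for the 4-nitrophenyl member, -1.9 kcal/mol.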